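Let us start at the board with what the forecaster could see, and what it could not. It had the two drawn molecules, the list of bonds that change, the method and the question asked; it had no number from the calculation. We draw the same thing: `C=CC[N+:8](=[CH2:5])[O-:2].C[C:9](C=O)=[CH2:4]>>C=CC[N:8]1[CH2:5][CH2:4][C@@:9](C)(C=O)[O:2]1`. To fix names, partner A is `C=CC[N+:8](=[CH2:5])[O-:2]`, which bears O2, C5 and N8, and partner B is `[CH2:4]=[C:9](C)C=O`, which bears C4 and C9. As drawn, C5 is a methylene carbon double-bonded to N8, and N8 bears the formally negative O2 and the allyl group. On the other molecule C4 is a terminal methylene, and C9 carries a methyl group and a formyl group. Two bonds form, C5-C4 and O2-C9, so the product contains a five-membered ring with C9 as a quaternary carbon next to the ring oxygen.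

Now the forecast. The forecaster reasoned that the formyl group pulls electron density out of the alkene. It expected the carbon-carbon bond to the terminal methylene to be the more advanced of the two. The carbon-oxygen bond to the fully substituted carbon should, in the forecaster's view, stay long at the saddle point. For the barrier, the forecaster thought that the electronic cost of such an addition would be small. It expected the quaternary centre, the loss of translational and rotational freedom and the gas-phase free-energy correction to push the free-energy barrier up. The formyl group should bring it down again relative to a plain alkene. The forecaster judged that both new bonds would still be long and the ring unclosed, so it guessed an early transition state.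

We turn to the computed saddle point, where the reacting atoms make a ring of five atoms in the exo arrangement, with the formyl group s-cis to the reacting double bond beside it. We look at the carbon-carbon contact and find C5-C4 measuring 2.04 Å at the transition state. The forecast of 2.15 Å for C5-C4 is 0.11 Å longer than the calculated value and counts as a hit. Across the ring, the optimised structure has O2-C9 measuring 2.33 Å. On this carbon-oxygen distance, the forecast of 2.35 Å for O2-C9 is 0.02 Å longer than the calculated value and counts as a hit.

How far have the bonds come? A word on terms before we answer: by bond order is meant the Wiberg bond order in the IAO basis, by charge the IAO charge, at B3LYP-D3(BJ)/def2-SVP. On that scale C5-C4 stands at 47% of its change in bond order at the transition state, and O2-C9 stands at 26% of its change in bond order. We also note that on average the two forming bonds stand at 36% of their change in bond order. As to where the saddle point lies along the path, the blind forecast that the transition state would be early holds: the transition state is early.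

What remains is the height. Our convention at this board: energies are given in free energy (low modes after Grimme, 1 atm) at ωB97M-V/def2-TZVP//B3LYP-D3(BJ)/def2-SVP in the gas phase, unless something else is named, and a barrier is counted from the separated molecules. The calculation gives a 25.0 kcal/mol barrier in free energy (low modes after Grimme, 1 atm) above the separated molecules at ωB97M-V/def2-TZVP//B3LYP-D3(BJ)/def2-SVP in the gas phase. Against that number, the blind forecast of 24.0 kcal/mol for the barrier in free energy (low modes after Grimme, 1 atm) above the separated molecules at ωB97M-V/def2-TZVP//B3LYP-D3(BJ)/def2-SVP in the gas phase lies 1.0 kcal/mol under the calculated value and counts as a hit.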